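`Br[c:3]1o[cH:9][cH:1][cH:8]1.C/[CH:6]=[CH:4]/C=O`

Only one position changes across these five reactions: the group on C3 of a five-membered ring that holds one oxygen. Five groups are tried there: bromo in `Brc1ccco1`, methoxy in `COc1ccco1`, chloro in `Clc1ccco1`, ethyl in `CCc1ccco1` and methylthio in `CSc1ccco1`. What has to be settled before any comparison can mean anything? To begin with, whether the five are one reaction at all.

Each ring meets the same partner, `C/[CH:6]=[CH:4]/C=O`, which has a methyl group on C6 and an aldehyde group on C4. The bromo member, written with labels on its reacting atoms, is `Br[c:3]1o[cH:9][cH:1][cH:8]1.C/[CH:6]=[CH:4]/C=O>>C[C@@H:6]1[C@:3]2(Br)O[C@@H:9]([CH:1]=[CH:8]2)[C@H:4]1C=O`, and the other four differ from it in the group on C3 alone. Two bonds form, C3-C6 and C9-C4, and no bond breaks. C3-C8 drops to a single bond, C1-C9 drops to a single bond, C6-C4 drops to a single bond, and C8-C1 rises to a double bond. In all five, C3, C8, C1, C9, C4 and C6 form a ring of six atoms at the transition state. The ring oxygen stays bonded to C3 and to C9 in the product.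

Where does the varied group sit relative to all this? Directly on a reacting atom. C3 is one end of the new bond C3-C6, and in the product it holds the group, the ring oxygen, C8 and C6. C9, at the other side of the ring oxygen, carries a hydrogen in all five. As drawn, the members sort by the atom that joins the group to C3: a halogen atom in bromo and chloro, an oxygen in methoxy, a sulfur in methylthio, and a carbon in ethyl. Methoxy and methylthio share a methyl group on that atom.

That leaves the open questions. How high is each barrier? Which other quantity changes from member to member along with it? How evenly do the two new bonds come on?

Every energy here needs its terms fixed, and the level is ωB97M-V/def2-TZVP//B3LYP-D3(BJ)/def2-SVP in the gas phase and the energies are given in electronic energy, unless something else is named; a barrier is counted from the separated molecules. So how high is the climb for each group? The calculation arranges the five, in rising order of the barrier in electronic energy above the separated molecules at ωB97M-V/def2-TZVP//B3LYP-D3(BJ)/def2-SVP in the gas phase: the chloro member, 21.1 kcal/mol, and the bromo member, 21.2 kcal/mol, and the ethyl member, 21.4 kcal/mol, and the methoxy member, 21.4 kcal/mol, about the same; the methylthio member, 22.9 kcal/mol. Between those values lies a range of 1.8 kcal/mol between the lowest and the highest value of the barrier in electronic energy above the separated molecules at ωB97M-V/def2-TZVP//B3LYP-D3(BJ)/def2-SVP in the gas phase in the series.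

A sceptic now takes one other quantity at a time. Does the reaction energy change along with the barrier? The five reactions line up, in rising order of the reaction energy in electronic energy between the separate, relaxed molecules of the two sides at ωB97M-V/def2-TZVP//B3LYP-D3(BJ)/def2-SVP in the gas phase: the methoxy member, -13.7 kcal/mol, and the chloro member, -13.2 kcal/mol, and the bromo member, -13.0 kcal/mol, about the same; the methylthio member, -11.7 kcal/mol; the ethyl member, -9.5 kcal/mol.

Next come the bonds at the saddle point, and the terms for them: by bond order is meant the Wiberg bond order in the IAO basis, by charge the IAO charge, at B3LYP-D3(BJ)/def2-SVP. Where on the path does that point lie? In the calculation, the transition state is central in all five members. How much of the bond change is complete there? For the bromo and chloro members, on average the two forming bonds stand at 44% of their change in bond order at the transition state of the bromo member, and on average the two forming bonds stand at 44% of their change in bond order at the transition state of the chloro member. With oxygen and sulfur on C3, on average the two forming bonds stand at 47% of their change in bond order at the transition state of the methoxy member, and on average the two forming bonds stand at 48% of their change in bond order at the transition state of the methylthio member. With carbon on C3, on average the two forming bonds stand at 45% of their change in bond order at the transition state of the ethyl member.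

An average covers two bonds at once. How evenly do they change? In rising order of the synchronicity at the transition state: the ethyl member, 0.70; the bromo member, 0.76, and the chloro member, 0.77, and the methoxy member, 0.80, and the methylthio member, 0.81, about the same.

Which bond has come further in the ethyl member? C3-C6 is further along than C9-C4 at the transition state of the ethyl member, and C3-C6 at the transition state of the ethyl member, 1.94 Å, is shorter than C9-C4, 2.37 Å. The optimised structures with a halogen atom on C3 have C3-C6 at 1.98 Å and C9-C4 at 2.34 Å at the transition state of the bromo member, and C3-C6 at 1.99 Å and C9-C4 at 2.32 Å at the transition state of the chloro member. Those with oxygen and sulfur on C3 have C3-C6 at 1.97 Å and C9-C4 at 2.26 Å at the transition state of the methoxy member, and C3-C6 at 1.99 Å and C9-C4 at 2.26 Å at the transition state of the methylthio member.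

One quantity remains, and it belongs to the atom that carries the group. What charge does C3 hold at the transition state? In rising order of the charge on C3 at the transition state: the methylthio member, 0.08 e; the bromo member, 0.11 e; the chloro member, 0.16 e; the ethyl member, 0.20 e; the methoxy member, 0.37 e. The members are compared by their endo transition states, and the exo ones are left out.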